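`COc1cccc(/[C:6](C)=[S+:3]/[O-:9])c1.FC(F)(F)[C:2]#[CH:8]`

Start with what sits on the reacting atoms. In the first partner, C6 carries a methyl group and an aryl ring with a methoxy group on it. C6 is double-bonded to S3, which bears O9, and the drawing puts a formal plus charge on S3 and a formal minus charge on O9. In the second partner, a triple bond joins C2 and C8: C2 carries the trifluoromethyl group and C8 carries a hydrogen. The reaction as drawn is `COc1cccc(/[C:6](C)=[S+:3]/[O-:9])c1.FC(F)(F)[C:2]#[CH:8]>>COc1cccc([C@:6]2(C)[S:3][O:9][C:2](C(F)(F)F)=[CH:8]2)c1`. The step drawn here, read from left to right, is a 1,3-dipolar cycloaddition of a sulfine (a thiocarbonyl oxide) to an alkyne. C6-C8 and O9-C2 form, C6-S3 drops to a single bond, and C2-C8 drops to a double bond. The product holds a five-membered ring of C6, S3, O9, C2 and C8.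

Anyone planning this reaction asks how high the barrier stands. Which number does that question mean, and how far does it move with the kind of energy, the method and the solvent?

Energies are given in electronic energy at ωB97M-V/def2-TZVP//B3LYP-D3(BJ)/def2-SVP in the gas phase, unless something else is named, and a barrier is counted from the separated molecules. The calculation finds a barrier in electronic energy above the separated molecules at ωB97M-V/def2-TZVP//B3LYP-D3(BJ)/def2-SVP in the gas phase that comes to 18.9 kcal/mol. Zero-point energy enters next, and the step shows a barrier in electronic energy with zero-point energy above the separated molecules at ωB97M-V/def2-TZVP//B3LYP-D3(BJ)/def2-SVP in the gas phase that comes to 19.8 kcal/mol. Enthalpy brings a barrier in enthalpy above the separated molecules at ωB97M-V/def2-TZVP//B3LYP-D3(BJ)/def2-SVP in the gas phase that comes to 19.3 kcal/mol. Free energy brings a barrier in free energy (harmonic, 1 atm) above the separated molecules at ωB97M-V/def2-TZVP//B3LYP-D3(BJ)/def2-SVP in the gas phase that comes to 32.4 kcal/mol.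

The treatment of low modes after Grimme gives each vibration an entropy between that of a harmonic oscillator and that of a free rotor, closer to the rotor the softer the vibration, while zero-point energy and enthalpy stay harmonic. With that treatment the step shows a barrier in free energy (low modes after Grimme, 1 atm) above the separated molecules at ωB97M-V/def2-TZVP//B3LYP-D3(BJ)/def2-SVP in the gas phase that comes to 33.5 kcal/mol. The molar standard state brings a barrier in free energy (harmonic, 1 M) above the separated molecules at ωB97M-V/def2-TZVP//B3LYP-D3(BJ)/def2-SVP in the gas phase that comes to 30.5 kcal/mol and, with the low modes treated the same way, a barrier in free energy (low modes after Grimme, 1 M) above the separated molecules at ωB97M-V/def2-TZVP//B3LYP-D3(BJ)/def2-SVP in the gas phase that comes to 31.6 kcal/mol.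

Now the method, on unchanged geometries: the barrier in electronic energy above the separated molecules in the gas phase, always with the saddle point and the minima on both sides as optimised at B3LYP-D3(BJ)/def2-SVP, comes to 10.0 kcal/mol at B3LYP-D3(BJ)/def2-SVP, 18.1 kcal/mol at B3LYP/6-31G(d), 9.3 kcal/mol at PBE0-D3(BJ)/def2-SVP, 22.5 kcal/mol at ωB97X-D/def2-TZVP and 18.9 kcal/mol at ωB97M-V/def2-TZVP. Each method can also be held against the one that produced those geometries. Set against B3LYP-D3(BJ)/def2-SVP, B3LYP/6-31G(d)//B3LYP-D3(BJ)/def2-SVP raises the barrier, counted from the separated molecules, by 8.1 kcal/mol, both in electronic energy in the gas phase, and set against B3LYP-D3(BJ)/def2-SVP, ωB97X-D/def2-TZVP//B3LYP-D3(BJ)/def2-SVP raises the barrier, counted from the separated molecules, by 12.5 kcal/mol, both in electronic energy in the gas phase. The remaining comparison is this one: set against B3LYP-D3(BJ)/def2-SVP, PBE0-D3(BJ)/def2-SVP//B3LYP-D3(BJ)/def2-SVP moves the barrier, counted from the separated molecules, by 0.8 kcal/mol, which counts as about the same, both in electronic energy in the gas phase.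

Solvent comes last. Going from the gas phase to a conductor-like polarizable continuum model of acetonitrile at B3LYP-D3(BJ)/def2-SVP, in electronic energy, raises the barrier, counted from the separated molecules, by 2.0 kcal/mol, and going from the gas phase to the SMD (solvation model based on density) continuum model of acetonitrile at B3LYP-D3(BJ)/def2-SVP, in electronic energy, raises the barrier, counted from the separated molecules, by 1.2 kcal/mol. Turning to the other solvent, going from the gas phase to a conductor-like polarizable continuum model of toluene at B3LYP-D3(BJ)/def2-SVP, in electronic energy, raises the barrier, counted from the separated molecules, by 1.2 kcal/mol, and going from the gas phase to the SMD (solvation model based on density) continuum model of toluene at B3LYP-D3(BJ)/def2-SVP, in electronic energy, moves the barrier, counted from the separated molecules, by 0.9 kcal/mol, which counts as about the same.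

The step ends with a reaction energy in electronic energy between the minima at the two ends of the path at ωB97M-V/def2-TZVP//B3LYP-D3(BJ)/def2-SVP in the gas phase that comes to -48.3 kcal/mol. The calculation also shows a reaction energy in electronic energy between the minima at the two ends of the path at B3LYP-D3(BJ)/def2-SVP in the gas phase that comes to -54.8 kcal/mol.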